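`c1ccc(C[C@H:1]2[CH:2]=[CH:9][CH2:3]2)cc1>>c1ccc(C/[CH:1]=[CH:2]/[CH:9]=[CH2:3])cc1`

`O=[N+]([O-])c1cccc([C@@H:1]2[CH:2]=[CH:9][CH2:3]2)c1>>O=[N+]([O-])c1cccc(/[CH:1]=[CH:2]/[CH:9]=[CH2:3])c1`

As drawn, from left to right, either reaction is an electrocyclic ring opening of a cyclobutene.

The single change between the two structures is the group on C1: a benzyl group in the benzyl member, a 3-nitrophenyl group in the 3-nitrophenyl member. Each reactant is a cyclobutene, a four-membered carbon ring of C1, C2, C9 and C3, with the ring double bond between C2 and C9. C1 carries one hydrogen and the varied group; C3 is a methylene carbon with no substituent. In both reactions C1-C3 breaks and the ring opens; no new bond between atoms forms. C2-C9 drops to a single bond, while C1-C2 and C9-C3 each rise to a double bond. The varied group sits directly on C1, an atom of the breaking bond. In the benzyl member a methylene carbon stands between C1 and an unsubstituted phenyl ring; in the 3-nitrophenyl member a ring carbon is bonded to C1 itself, and the nitro group stands meta to that carbon. Each product is an open-chain diene running C1, C2, C9, C3, with C3 as a terminal methylene, the varied group still on C1, and the C1-C2 double bond drawn trans.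

A barrier means, for both members, the height above the reactant at its lowest located minimum; electronic energy and the gas phase hold for every barrier here; both levels are asked on one set of geometries, optimised at B3LYP-D3(BJ)/def2-SVP; no lower barrier is named where the two lie within 1.0 kcal/mol.

The barriers at B3LYP-D3(BJ)/def2-SVP are 33.4 kcal/mol for the benzyl member and 28.0 kcal/mol for the 3-nitrophenyl member; between the two lies a gap of 5.4 kcal/mol, the 3-nitrophenyl member being the lower.

At ωB97M-V/def2-TZVP the calculation gives 35.7 kcal/mol for the benzyl member and 31.9 kcal/mol for the 3-nitrophenyl member: the 3-nitrophenyl member has the lower one, by 3.8 kcal/mol.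

The barriers move by +2.3 kcal/mol for the benzyl member and by +3.9 kcal/mol for the 3-nitrophenyl member between B3LYP-D3(BJ)/def2-SVP and ωB97M-V/def2-TZVP: the gap (the 3-nitrophenyl member's barrier less the benzyl member's) goes from -5.4 kcal/mol to -3.8 kcal/mol and so moves by 1.6 kcal/mol.

With 177 pairs of 120 reactions of this class counted, the sizes of the moves have these medians: 2.3 kcal/mol for a barrier, 0.3 kcal/mol for a gap; for eight of ten gaps the move is 1.1 kcal/mol or less; counted over the 110 pairs whose gap is called at B3LYP-D3(BJ)/def2-SVP: the same order at ωB97M-V/def2-TZVP in 99, the other order in none, too close to call in 11; the count holds this pair too.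

Turning to a further pair of the class, the estimate of the gap at ωB97M-V/def2-TZVP is the gap at B3LYP-D3(BJ)/def2-SVP, to within 1.1 kcal/mol in eight cases of ten; a barrier by itself moves by 2.3 kcal/mol in the median, at least twice as far as a gap (0.3 kcal/mol); these numbers are on the change of level alone, not on how true either level is.

This pair's own move of the gap, 1.6 kcal/mol, lies beyond the 1.1 kcal/mol of eight in ten; and the order stands: the lower barrier is the 3-nitrophenyl member's at B3LYP-D3(BJ)/def2-SVP and at ωB97M-V/def2-TZVP.

How often such an estimate holds was counted on some computed cases of the class; for further cases it may hold less often.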